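Notes to self on the step `C[CH:5]=[N+:2]=[N-:4].C[C:8]([N+](=O)[O-])=[CH2:1]>>C[C@@H:5]1[N:2]=[N:4][C@@:8](C)([N+](=O)[O-])[CH2:1]1`. Start with the groups. In `C[CH:5]=[N+:2]=[N-:4]` the carbon C5 carries a methyl group and one hydrogen and is joined to N2, which bears the formal positive charge; the terminal N4 bears the formal negative charge. In `C[C:8]([N+](=O)[O-])=[CH2:1]` the carbon C8 carries a methyl group and the nitro group, while C1 is a plain methylene end.

Reading across to `C[C@@H:5]1[N:2]=[N:4][C@@:8](C)([N+](=O)[O-])[CH2:1]1`: C5-C1 forms and N4-C8 forms, so the methylene end goes to the methyl-bearing carbon of the diazo partner and the terminal nitrogen goes to the nitro-bearing carbon. C5-N2 drops to a single bond, and C1-C8 drops to a single bond. At the saddle point the reacting atoms form a ring of five atoms: C5, N2, N4, C8 and C1.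

The saddle point and the minima on both sides were optimised at B3LYP-D3(BJ)/def2-SVP; every other level is a single point on those structures. Open questions for myself: how high is the barrier, and how far does the number depend on the level that is named with it?

Convention before any energy: the level is B3LYP-D3(BJ)/def2-SVP in the gas phase and the energies are given in electronic energy, unless something else is named; a barrier is counted from the separated molecules.

Shifts before absolute values, going through the levels by name. Keeping the basis set and swapping to the second functional, in electronic energy in the gas phase, the change from B3LYP-D3(BJ)/def2-SVP to PBE0-D3(BJ)/def2-SVP//B3LYP-D3(BJ)/def2-SVP moves the barrier, counted from the separated molecules, by 0.8 kcal/mol, which counts as about the same. With that same functional and the triple-zeta basis set, in electronic energy in the gas phase, the change from B3LYP-D3(BJ)/def2-SVP to PBE0-D3(BJ)/def2-TZVP//B3LYP-D3(BJ)/def2-SVP moves the barrier, counted from the separated molecules, by 0.8 kcal/mol, which counts as about the same. For the third functional, again with the triple-zeta basis set, in electronic energy in the gas phase, the change from B3LYP-D3(BJ)/def2-SVP to ωB97X-D/def2-TZVP//B3LYP-D3(BJ)/def2-SVP raises the barrier, counted from the separated molecules, by 5.4 kcal/mol.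

Now the barriers themselves, same order: keeping the structures of the saddle point and of the minima on both sides as B3LYP-D3(BJ)/def2-SVP gave them, the barrier in electronic energy above the separated molecules in the gas phase is 3.1 kcal/mol at B3LYP-D3(BJ)/def2-SVP, 2.3 kcal/mol at PBE0-D3(BJ)/def2-SVP, 3.9 kcal/mol at PBE0-D3(BJ)/def2-TZVP and 8.4 kcal/mol at ωB97X-D/def2-TZVP.

Reaction energies, kept apart from the barriers. The geometry's own level yields a reaction energy of -35.6 kcal/mol in electronic energy between the separate, relaxed molecules of the two sides at B3LYP-D3(BJ)/def2-SVP in the gas phase. Next in line is a reaction energy of -43.5 kcal/mol in electronic energy between the separate, relaxed molecules of the two sides at PBE0-D3(BJ)/def2-SVP//B3LYP-D3(BJ)/def2-SVP in the gas phase. Then comes a reaction energy of -40.8 kcal/mol in electronic energy between the separate, relaxed molecules of the two sides at PBE0-D3(BJ)/def2-TZVP//B3LYP-D3(BJ)/def2-SVP in the gas phase. The final entry is a reaction energy of -38.4 kcal/mol in electronic energy between the separate, relaxed molecules of the two sides at ωB97X-D/def2-TZVP//B3LYP-D3(BJ)/def2-SVP in the gas phase.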